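The reactant is an open chain in which an amino-bearing alkene carbon is joined to a carbon carrying two hydroxyl groups and to a methylene group that holds a formyl group; in the product the formyl group stands on the dihydroxy carbon beside a terminal methylene group.

`N[C:8](=[C:3](O)O)[CH2:1][CH:7]=O>>N[C:8]([C:3](O)(O)[CH:7]=O)=[CH2:1]`

C3-C7 forms and C1-C7 breaks, and the four reacting carbon atoms make up a ring of four atoms at the transition state.

Atom by atom, the IAO charge, at B3LYP-D3(BJ)/def2-SVP, in e at the reactant end of the path, then at the transition state, then at the product end: C7 0.27, 0.16, 0.24; C1 -0.30, -0.36, -0.42; C8 -0.04, 0.20, 0.11; C3 0.36, 0.34, 0.36.

C7 is the carbon of the formyl group, joined to the methylene group in the reactant as drawn and to the dihydroxy carbon in the product; the calculation finds that among the labelled atoms C7 has become more negative by 0.11 e on the way to the transition state, more than any other. C8 is the carbon that bears the amino group and stands between the methylene carbon and the dihydroxy carbon on both sides of the drawing; in the computed charges, the largest shift toward positive charge among the labelled atoms on the way to the transition state is C8's: 0.24 e.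

Again reactant end, transition state, product end of the path: the Wiberg orders (IAO basis, at B3LYP-D3(BJ)/def2-SVP) of the bonds that change: C3-C7 0.02, 0.68, 0.91; C1-C7 1.00, 0.68, 0.02; C1-C8 0.97, 1.15, 1.75; C3-C8 1.59, 1.00, 0.93.

The formyl carbon holds one of these bonds at each end of the drawing, to the methylene carbon in the reactant and to the dihydroxy carbon in the product, and among the bonds that form or break the one furthest along at the transition state is C3-C7, which forms, at 74% of its change in bond order; the one least far along is C1-C7, which breaks, at 33%.

Over the bonds that form or break (C3-C7 and C1-C7), and not over those that only change their order, the synchronicity at the transition state comes to 0.61; at 1 all of them would have gone through the same share of their change in bond order.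

The Wiberg orders of an atom's own changing bonds, summed at the reactant end of the path, then at the transition state, then at the product end: C7 (C3-C7 and C1-C7): 1.02, 1.36, 0.93, with its highest value at the transition state; C8 (C1-C8 and C3-C8): 2.56, 2.15, 2.68, with its lowest value at the transition state.

For the passage of the formyl group from the methylene carbon to the dihydroxy carbon the calculation gives a 38.2 kcal/mol barrier in electronic energy above the minimum at the reactant end of the path at ωB97M-V/def2-TZVP//B3LYP-D3(BJ)/def2-SVP in the gas phase.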